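`C=C[C:9](=[O:6])[C:7](C)(O)[O:8]C`

Four atoms carry every change in this step, and at the saddle point they form a ring: C9, O6, C7 and O8. In the reactant `C=C[C:9](=[O:6])[C:7](C)(O)[O:8]C` the carbonyl carbon C9 is doubly bonded to O6 and singly bonded to C7. C7 holds a methyl group, a hydroxyl group and the methoxy oxygen O8.

What has to happen to reach `C=C[C:9]1([O:8]C)[O:6][C:7]1(C)O`? C7-O8 breaks, and C9-O8 forms, so the methoxy group ends up on the neighbouring carbon. C7-O6 forms as well, and C9-O6 drops to a single bond. The product then holds a three-membered ring of C9, O6 and C7, with the vinyl group still on C9.

On which structures do the energies stand? The saddle point and the minima on both sides of it were optimised at B3LYP-D3(BJ)/def2-SVP in the gas phase. The other levels are single points on those structures.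

How is an energy to be read here? The convention comes before any number: unless something else is named, an energy here is an electronic energy at B3LYP-D3(BJ)/def2-SVP in the gas phase, and a barrier is counted from the minimum at the reactant end of the path.

How high is the climb from the ketone to the four-membered saddle point, and what does each level make of it? The calculation gives the answer level by level: keeping the structures of the saddle point and of the minima on both sides as B3LYP-D3(BJ)/def2-SVP gave them, the barrier in electronic energy above the minimum at the reactant end of the path in the gas phase is 54.1 kcal/mol at B3LYP-D3(BJ)/def2-SVP, 53.8 kcal/mol at B3LYP/def2-SVP, 57.7 kcal/mol at M06-2X/def2-TZVP and 54.9 kcal/mol at ωB97M-V/def2-TZVP.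

What is the energy of the three-membered ring relative to the open ketone? For the geometry's own level the calculation gives a reaction energy of 17.6 kcal/mol in electronic energy between the minima at the two ends of the path at B3LYP-D3(BJ)/def2-SVP in the gas phase. Then the calculation gives a reaction energy of 16.7 kcal/mol in electronic energy between the minima at the two ends of the path at B3LYP/def2-SVP//B3LYP-D3(BJ)/def2-SVP in the gas phase. Next comes a reaction energy of 13.7 kcal/mol in electronic energy between the minima at the two ends of the path at M06-2X/def2-TZVP//B3LYP-D3(BJ)/def2-SVP in the gas phase. The remaining level gives a reaction energy of 15.2 kcal/mol in electronic energy between the minima at the two ends of the path at ωB97M-V/def2-TZVP//B3LYP-D3(BJ)/def2-SVP in the gas phase.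

How does the barrier shift against the geometry's own level? As for the dispersion term, at B3LYP-D3(BJ)/def2-SVP, in electronic energy, the D3(BJ) dispersion term moves the barrier, counted from the minimum at the reactant end of the path, by 0.3 kcal/mol, which counts as about the same. Set against B3LYP-D3(BJ)/def2-SVP, M06-2X/def2-TZVP//B3LYP-D3(BJ)/def2-SVP raises the barrier, counted from the minimum at the reactant end of the path, by 3.5 kcal/mol, both in electronic energy in the gas phase. Set against B3LYP-D3(BJ)/def2-SVP, ωB97M-V/def2-TZVP//B3LYP-D3(BJ)/def2-SVP moves the barrier, counted from the minimum at the reactant end of the path, by 0.7 kcal/mol, which counts as about the same, both in electronic energy in the gas phase.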